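As drawn, `C[Si](C)(C)[C:4]1=[CH:5][CH:7]=[CH:6][S:8][C:2]1(C)C>>C[Si](C)(C)[C:4](=[C:2](C)C)/[CH:5]=[CH:7]\[CH:6]=[S:8]` has two methyl groups on the ring carbon C2, a trimethylsilyl group on the neighbouring ring carbon C4, and one hydrogen each on C5, C7 and C6. The step drawn here, read from left to right, is a six-electron ring opening of a 2H-thiopyran, in which the bond from sulfur to the saturated ring carbon breaks, to an open-chain thiocarbonyl compound with a cis middle double bond. The reactant is a six-membered ring, closed through S8, which is bonded to C2 and C6 and carries nothing else. C2 has four single bonds, to S8, to C4 and to its two methyl groups, and it bears no hydrogen. C4 is doubly bonded to C5 within the ring, and C7 is doubly bonded to C6, with the single bond C5-C7 between these two double bonds, so the ring holds a diene running from C4 to C6. In the step, S8-C2 breaks, and the ring opens to a chain. No bond forms between atoms that are unbonded in the reactant. C2-C4 rises to a double bond, C5-C7 rises to a double bond, and S8-C6 rises to a double bond, while C4-C5 drops to a single bond and C7-C6 drops to a single bond. The new chain ends in S8, a terminal sulfur doubly bonded to C6; at its other end C2 is an alkene carbon bearing two methyl groups, and C4, its partner in that double bond, bears the trimethylsilyl group and C5. In this class one molecule passes through the saddle point; level, geometries and harmonic frequencies: B3LYP-D3(BJ)/def2-SVP; an ideal gas, 298.15 K, 1 atm; barriers count from the reactant at its lowest located minimum. A Gibbs free energy of activation adds to the electronic barrier the changes in zero-point energy, thermal enthalpy and, times minus the temperature, entropy. -2.3 kcal/mol: that is the correction of this step, whose barrier is 22.5 kcal/mol in electronic energy and 20.2 kcal/mol in free energy. The entropy term alone comes to -1.0 kcal/mol: a single molecule keeps its translation and nearly all its rotation on the way to the saddle point. The corrections of 290 counted steps of the class have a median of -1.6 kcal/mol; four fifths lie from -2.0 kcal/mol to -1.2 kcal/mol; the step told here lies under that range. An estimate for a further step of the class: its electronic barrier with 1.6 kcal/mol taken off, give or take 0.4 kcal/mol; at least four counted steps in five bear that out. Applied here the rule yields 20.9 kcal/mol, the calculation 20.2 kcal/mol; that leaves 0.7 kcal/mol, which is outside the margin. B3LYP-D3(BJ)/def2-SVP puts this step's electronic barrier too low: on the same geometries ωB97M-V/def2-TZVP gives 30.3 kcal/mol.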